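`C[Si](C)(C)[N:3]=[N+:1]=[N-:2].C=CC[CH:8]=[CH2:4]`

Five atoms, N3, N1, N2, C8 and C4, make up the ring of the reacting atoms at the saddle point of `C[Si](C)(C)[N:3]=[N+:1]=[N-:2].C=CC[CH:8]=[CH2:4]>>C=CC[C@@H:8]1[N:2]=[N:1][N:3]([Si](C)(C)C)[CH2:4]1`.

The step drawn here, read from left to right, is a 1,3-dipolar cycloaddition of an azide to an alkene.

Which bonds have to change in this ring? In the azide `C[Si](C)(C)[N:3]=[N+:1]=[N-:2]`, N3 carries the trimethylsilyl group, N1 stands in the middle of the nitrogen chain with the formal positive charge, and N2 is the terminal nitrogen with the formal negative charge. In `C=CC[CH:8]=[CH2:4]`, C4 is a methylene end and C8 carries the chain that ends in the second carbon-carbon double bond. Two bonds form: N3-C4 and N2-C8. C4-C8 drops to a single bond, and so does N3-N1. The silicon group stays on N3, and the second carbon-carbon double bond stands unchanged in the drawn product `C=CC[C@H]1CN([Si](C)(C)C)N=N1`, which contains a ring of five atoms.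

Where do the geometries come from? The saddle point and the minima on both sides were optimised at B3LYP-D3(BJ)/def2-SVP, and each other level here is a single point on those geometries.

How high is the barrier at the level of the geometries? Unless the sentence names something else, read every energy as electronic energy at B3LYP-D3(BJ)/def2-SVP in the gas phase and every barrier as measured from the separated molecules. For this saddle point, the calculation gives a barrier that comes to 15.1 kcal/mol in electronic energy above the separated molecules at B3LYP-D3(BJ)/def2-SVP in the gas phase.

What do the single points give for the same saddle point? Taking the levels by their names, the first single point yields a barrier that comes to 19.8 kcal/mol in electronic energy above the separated molecules at M06-2X/6-311+G(d,p)//B3LYP-D3(BJ)/def2-SVP in the gas phase. Next comes a barrier that comes to 23.6 kcal/mol in electronic energy above the separated molecules at M06-2X/def2-TZVP//B3LYP-D3(BJ)/def2-SVP in the gas phase. The third single point, with a different functional, returns a barrier that comes to 23.6 kcal/mol in electronic energy above the separated molecules at ωB97X-D/def2-TZVP//B3LYP-D3(BJ)/def2-SVP in the gas phase.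

What does the whole step from the two reactants to the product come to? The optimised minima have a reaction energy of -23.9 kcal/mol in electronic energy between the separate, relaxed molecules of the two sides at B3LYP-D3(BJ)/def2-SVP in the gas phase. The first single point on them gives a reaction energy of -27.6 kcal/mol in electronic energy between the separate, relaxed molecules of the two sides at M06-2X/6-311+G(d,p)//B3LYP-D3(BJ)/def2-SVP in the gas phase. The second brings a reaction energy of -23.0 kcal/mol in electronic energy between the separate, relaxed molecules of the two sides at M06-2X/def2-TZVP//B3LYP-D3(BJ)/def2-SVP in the gas phase. The third closes the series with a reaction energy of -23.6 kcal/mol in electronic energy between the separate, relaxed molecules of the two sides at ωB97X-D/def2-TZVP//B3LYP-D3(BJ)/def2-SVP in the gas phase.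

By how much does each barrier differ from the barrier at the level of the geometries? The single points stand here in the same order as before. For the first of them, from B3LYP-D3(BJ)/def2-SVP to M06-2X/6-311+G(d,p)//B3LYP-D3(BJ)/def2-SVP the barrier, counted from the separated molecules, rises by 4.7 kcal/mol; both barriers are in electronic energy in the gas phase. For the second, from B3LYP-D3(BJ)/def2-SVP to M06-2X/def2-TZVP//B3LYP-D3(BJ)/def2-SVP the barrier, counted from the separated molecules, rises by 8.5 kcal/mol; both barriers are in electronic energy in the gas phase. For the third, from B3LYP-D3(BJ)/def2-SVP to ωB97X-D/def2-TZVP//B3LYP-D3(BJ)/def2-SVP the barrier, counted from the separated molecules, rises by 8.5 kcal/mol; both barriers are in electronic energy in the gas phase.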